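`Fc1ccccc1-c1cc[c:4]([N:8]=[N+:3]=[N-:6])[n:2]c1`

The question asks what happens to this azide on a pyridine ring when it closes onto the ring nitrogen: which bond forms, how high the barrier is and where on the path the transition state lies. The azide chain, N8, N3 and N6 in that order, hangs on C4, and C4 is the ring carbon directly bonded to the ring nitrogen N2. Two atoms along from N2, on the side away from C4, the pyridine bears a fluorophenyl group, its fluorine on the carbon next to the point of attachment. N8 is bonded to C4 and N3; N6 is the end of the chain, bonded to N3 alone. Formally, N3 carries the positive charge and N6 the negative one.

The step as drawn is `Fc1ccccc1-c1cc[c:4]([N:8]=[N+:3]=[N-:6])[n:2]c1>>Fc1ccccc1-c1cc[c:4]2[n:8][n:3][n:6][n:2]2c1`. The step drawn here, read from left to right, is an azide-tetrazole ring closure.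

In the reactant N2 and N6 share no bond; in the product they do, so N2-N6 is the one bond that forms. No bond breaks in the drawing. The link from N6 back to N2 runs through N3, N8 and C4, so a ring closes. The product as drawn holds a five-membered ring of four nitrogens and one carbon, fused to the six-membered ring, and it carries no formal charges. The other two bonds to watch are C4-N8 and N3-N6. The fluorophenyl group keeps its place on the pyridine.

What stays open can be put as questions. Does the path run in a single stage or in several? How high is the barrier? Where does the transition state lie? And how do the two ends of the path stand against each other in energy?

For the energies, the level is B3LYP-D3(BJ)/def2-SVP in the gas phase and the energies are given in electronic energy, unless something else is named; a barrier is counted from the minimum at the reactant end of the path. For the bonds, the bond orders are of Wiberg's kind, in the IAO basis. The path runs in one stage. The climb comes out as a 20.7 kcal/mol barrier in electronic energy above the minimum at the reactant end of the path at B3LYP-D3(BJ)/def2-SVP in the gas phase. Beside it stands a 20.1 kcal/mol barrier in electronic energy above the minimum at the reactant end of the path at ωB97M-V/def2-TZVP//B3LYP-D3(BJ)/def2-SVP in the gas phase. On the place of the saddle point, the transition state comes at 48% of the stretch of the path in which the bonds change. Judged by how far the bond changes have come, the transition state is early.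

The molecule offers one gap to look at now: the distance between N2 and N6, the atoms of the new bond. At 50% of the stretch of the path in which the bonds change the electronic energy at B3LYP-D3(BJ)/def2-SVP in the gas phase is 20.6 kcal/mol above the minimum at the reactant end of the path, with N2-N6 at 1.96 Å (bond order 0.47). At what place on the path has N2-N6 come to the middle of its change? N2-N6 reaches half of its change at 60% of the stretch of the path in which the bonds change.

The same gap between the two nitrogens is the thing to look at once more, towards the close of the stretch. At 99% of the stretch of the path in which the bonds change the electronic energy at B3LYP-D3(BJ)/def2-SVP in the gas phase is 6.0 kcal/mol above the minimum at the reactant end of the path, with N2-N6 at 1.42 Å (bond order 1.11). At 99% of that stretch the path is not yet at its end: the energy there lies 4.2 kcal/mol above the minimum at the product end of the path. The calculation gives a reaction energy of 1.8 kcal/mol in electronic energy between the minima at the two ends of the path at B3LYP-D3(BJ)/def2-SVP in the gas phase. This step's reaction energy is better taken from ωB97M-V/def2-TZVP, which on the same geometries gives -4.2 kcal/mol. In electronic energy the step is therefore downhill, not uphill.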